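Let us put the two structures up and begin where the forecaster began. On seeing them, the forecaster thought of a double hydrogen transfer that goes in one act. We can read the skeleton off the board ourselves. The reactant is `[H]/N=C(/[C:9](C)=[O:4])[CH:5](C)[OH:8]`, and the product is `[H]/N=C(/[CH:9](C)[OH:4])[C:5](C)=[O:8]`. An imine carbon stands in the middle, joined to C5 on one side and to C9 on the other. C5 carries a methyl group, H5 and the hydroxyl oxygen O8, which bears H8. C9 carries a methyl group and the carbonyl oxygen O4. In the step C5-H5 breaks and C9-H5 forms, while O8-H8 breaks and O4-H8 forms. The reacting atoms close a ring of six atoms at the transition state.

Now the reasoning behind the guesses. The forecaster reasoned that reactant and product are the same kind of molecule, so that the step should be close to thermoneutral. From this it concluded that the transition state would be central. It expected H5 to sit roughly midway between C5 and C9, with both distances somewhat longer than an ordinary bond from carbon to hydrogen. The forecaster thought that the breaking bond would be a shade the shorter of the two, since it expected the proton transfer to O4 to trail a little. On the barrier, the forecaster argued that the moving proton should help the hydride along by giving O8 alkoxide character and by protonating the carbonyl group. Against this it expected a cost from a compressed geometry, since both carbons hang on the same central carbon. It also expected a cost from stretching a strong bond at C5. The forecaster judged that the two sides should balance at a middling height.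

We turn to the geometry of the saddle point, beginning with H5 and the carbon that receives it. The optimised structure has a C9-H5 distance of 1.72 Å at the transition state, where the finished bond shows a C9-H5 distance of 1.11 Å at the product end of the path. The blind forecast of 1.40 Å for C9-H5 at the transition state was 0.32 Å too short. On the side that H5 leaves, we start from a C5-H5 distance of 1.11 Å at the reactant end of the path and arrive at a C5-H5 distance of 1.58 Å at the transition state. For this distance, the forecast of 1.36 Å for C5-H5 was 0.22 Å too short. The proton H8 is found with an O4-H8 distance of 1.11 Å and an O8-H8 distance of 1.34 Å.

How high does all this stand? A word on conventions before the energy: unless something else is named, an energy here is an electronic energy at ωB97M-V/def2-TZVP on geometries from B3LYP-D3(BJ)/def2-SVP in the gas phase, and a barrier is counted from the minimum at the reactant end of the path. The climb comes out as a 63.2 kcal/mol barrier in electronic energy above the minimum at the reactant end of the path at ωB97M-V/def2-TZVP//B3LYP-D3(BJ)/def2-SVP in the gas phase. The blind forecast of 35.0 kcal/mol for the barrier in electronic energy above the minimum at the reactant end of the path at ωB97M-V/def2-TZVP//B3LYP-D3(BJ)/def2-SVP in the gas phase was 28.2 kcal/mol too low. Across the whole step the calculation finds a reaction energy in electronic energy between the minima at the two ends of the path at ωB97M-V/def2-TZVP//B3LYP-D3(BJ)/def2-SVP in the gas phase that comes to 2.4 kcal/mol.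

What remains is where on the path the saddle point lies, and for that we count in bond orders; bond orders are Wiberg bond orders in the IAO basis and charges are IAO charges, at B3LYP-D3(BJ)/def2-SVP. Bond by bond, C5-H5 has made 59% of its change in bond order at the transition state, and C9-H5 has made 32% of its change in bond order. For the proton, O8-H8 has made 63% of its change in bond order, and O4-H8 has made 62% of its change in bond order. The guess that the proton transfer to O4 would trail does not hold: by these bond orders it runs ahead of the transfer of H5. Over the set, the four forming and breaking bonds have made 54% of their change in bond order on average. As for the position, the blind forecast that the transition state would be central holds: the saddle point is central.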